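`CC(C)/[CH:2]=[S+:7]/[O-:8].C[C:6](C(F)(F)F)=[CH2:9]`

Two substituted partners meet in this case. On one side stands C2, which carries an isopropyl group and one hydrogen and is doubly bonded to S7; S7 bears a formal positive charge, and its neighbour O8 a formal negative one. On the other side stands an alkene with a methylene end, C9, while its inner carbon C6 carries a methyl group and a trifluoromethyl group. The reaction as drawn is `CC(C)/[CH:2]=[S+:7]/[O-:8].C[C:6](C(F)(F)F)=[CH2:9]>>CC(C)[C@@H:2]1[S:7][O:8][C@:6](C)(C(F)(F)F)[CH2:9]1`. The step drawn here, read from left to right, is a 1,3-dipolar cycloaddition of a sulfine (a thiocarbonyl oxide) to an alkene. C2-C9 forms and O8-C6 forms, C2-S7 drops to a single bond, and C9-C6 drops to a single bond. At the transition state the reacting atoms form a ring of five atoms, and the saddle point in question is the exo one. Endo and exo go by the alkene's methyl group here, and not by its trifluoromethyl group.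

How high is the barrier at this saddle point? Which kind of energy does a quoted value refer to, and from which starting point is it counted? To begin with one convention: unless something else is named, an energy here is an electronic energy at ωB97M-V/def2-TZVP on geometries from B3LYP-D3(BJ)/def2-SVP in the gas phase, and a barrier is counted from the separated molecules. On that footing the step has a barrier of 18.2 kcal/mol in electronic energy above the separated molecules at ωB97M-V/def2-TZVP//B3LYP-D3(BJ)/def2-SVP in the gas phase.

Zero-point energy is the vibrational energy that a molecule keeps even in its lowest vibrational state. Including it, the same saddle point has a barrier of 19.4 kcal/mol in electronic energy with zero-point energy above the separated molecules at ωB97M-V/def2-TZVP//B3LYP-D3(BJ)/def2-SVP in the gas phase. The next kind of energy gives a barrier of 18.8 kcal/mol in enthalpy above the separated molecules at ωB97M-V/def2-TZVP//B3LYP-D3(BJ)/def2-SVP in the gas phase. The calculation then arrives at a barrier of 32.8 kcal/mol in free energy (harmonic, 1 atm) above the separated molecules at ωB97M-V/def2-TZVP//B3LYP-D3(BJ)/def2-SVP in the gas phase. The treatment of the low modes leads to a barrier of 33.4 kcal/mol in free energy (low modes after Grimme, 1 atm) above the separated molecules at ωB97M-V/def2-TZVP//B3LYP-D3(BJ)/def2-SVP in the gas phase. The standard state is the remaining choice, and it gives a barrier of 30.9 kcal/mol in free energy (harmonic, 1 M) above the separated molecules at ωB97M-V/def2-TZVP//B3LYP-D3(BJ)/def2-SVP in the gas phase, alongside a barrier of 31.6 kcal/mol in free energy (low modes after Grimme, 1 M) above the separated molecules at ωB97M-V/def2-TZVP//B3LYP-D3(BJ)/def2-SVP in the gas phase.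

What happens to these values when the zero moves? The step then has a barrier of 22.4 kcal/mol in electronic energy above the complex of the two partners at ωB97M-V/def2-TZVP//B3LYP-D3(BJ)/def2-SVP in the gas phase. Counted from the complex of the two partners the barrier in electronic energy at B3LYP-D3(BJ)/def2-SVP in the gas phase is 8.2 kcal/mol higher than counted from the separated molecules. Keep basis-set superposition in mind: with a double-zeta basis, partners that sit close use each other's basis functions, so the complex and the saddle point both come out a few kcal/mol too low relative to the separated molecules. The same complex serves as the zero for a barrier of 25.8 kcal/mol in free energy (harmonic, 1 atm) above the complex of the two partners at ωB97M-V/def2-TZVP//B3LYP-D3(BJ)/def2-SVP in the gas phase. With the low modes treated after Grimme, the step has a barrier of 24.4 kcal/mol in free energy (low modes after Grimme, 1 atm) above the complex of the two partners at ωB97M-V/def2-TZVP//B3LYP-D3(BJ)/def2-SVP in the gas phase.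

Where does the step lead? It ends in the five-membered ring of `CC(C)[C@H:2]1[CH2:9][C@@:6](C)(C(F)(F)F)[O:8][S:7]1`, which contains C2, S7, O8, C6 and C9. The step has a reaction energy in electronic energy between the minima at the two ends of the path at ωB97M-V/def2-TZVP//B3LYP-D3(BJ)/def2-SVP in the gas phase that comes to -31.7 kcal/mol. The geometry level gives a reaction energy in electronic energy between the minima at the two ends of the path at B3LYP-D3(BJ)/def2-SVP in the gas phase that comes to -36.6 kcal/mol.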